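`CCC(=O)[N-:4][N+:2](C)=[CH2:8].COC[C:1]#[CH:9]>>CCC(=O)[N:4]1[N:2](C)[CH2:8][CH:9]=[C:1]1COC`

`CCC(=O)[N-:4][N+:2](C)=[CH2:8].C1CC1[C:1]#[CH:9]>>CCC(=O)[N:4]1[N:2](C)[CH2:8][CH:9]=[C:1]1C1CC1`

The two reactions drawn here belong to one class: read from left to right, each is a 1,3-dipolar cycloaddition of an azomethine imine to an alkyne.

Both members start from the same azomethine imine. Its chain runs from the methylene carbon C8 to the central nitrogen N2, which carries a methyl group and the formal plus charge, and on to N4, which carries the formal minus charge and a propanoyl group. The other partner in each member is a terminal alkyne: C9 is the end carbon, with its hydrogen, and C1 is the inner carbon, with the substituent. Two bonds form in both members, C8-C9 and N4-C1, and no bond breaks as drawn. C8-N2 is double in the azomethine imine and single in the product. C9-C1 is triple in the alkyne and double in the product. The one group that changes stands directly on C1, an atom of the new N4-C1 bond. The methoxymethyl member has a methylene carbon there, with the ether oxygen on it. The cyclopropyl member has a three-membered carbon ring there, joined through one ring carbon. Each product is a neutral five-membered ring with two adjacent nitrogens. N2 keeps its methyl group, N4 keeps its propanoyl group, and C1 keeps the varied group beside N4.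

No lower barrier is named where the two lie within 1.0 kcal/mol; for either member a barrier is the height above the separated molecules; the geometries come from B3LYP-D3(BJ)/def2-SVP for both levels; the kind of energy and the medium stay the same throughout: electronic energy, in the gas phase.

The methoxymethyl member's barrier stands at 6.4 kcal/mol and the cyclopropyl member's at 8.2 kcal/mol at B3LYP-D3(BJ)/def2-SVP, a gap of 1.8 kcal/mol with the methoxymethyl member as the lower.

The methoxymethyl member comes to a barrier of 9.7 kcal/mol at B3LYP-D3(BJ)/def2-TZVP, the cyclopropyl member to one of 11.3 kcal/mol: the methoxymethyl member has the lower barrier, by 1.6 kcal/mol.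

Going from B3LYP-D3(BJ)/def2-SVP to B3LYP-D3(BJ)/def2-TZVP, the barrier of the methoxymethyl member moves by +3.3 kcal/mol, that of the cyclopropyl member by +3.1 kcal/mol; the cyclopropyl member's barrier less the methoxymethyl member's makes a gap of +1.8 kcal/mol before the change and of +1.6 kcal/mol after, a move of 0.2 kcal/mol.

With 150 pairs of 171 reactions of this class counted, the same change of level moves a barrier by 4.1 kcal/mol in the median and a pair's gap by 0.2 kcal/mol, sizes without sign; eight of ten gaps move by 0.7 kcal/mol or less; of the 104 pairs with a called gap at B3LYP-D3(BJ)/def2-SVP the order is the same at B3LYP-D3(BJ)/def2-TZVP for 94, the other way round for 1 and too close to call for 9; the class's count takes in this pair too.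

With a further pair of the class in view, the estimate of the gap at B3LYP-D3(BJ)/def2-TZVP is the gap at B3LYP-D3(BJ)/def2-SVP, to within 0.7 kcal/mol in eight cases of ten; a barrier by itself moves by 4.1 kcal/mol in the median, at least twice as far as a gap (0.2 kcal/mol); the 0.7 kcal/mol comes from the spread of the gaps' moves and says nothing of the error of either level.

This pair's own move of the gap, 0.2 kcal/mol, lies within the 0.7 kcal/mol that covers eight cases of ten; and the order stands: the lower barrier is the methoxymethyl member's at B3LYP-D3(BJ)/def2-SVP and at B3LYP-D3(BJ)/def2-TZVP.

How often such an estimate holds was counted on some computed cases of the class; for further cases it may hold less often.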